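How much does the barrier of this step depend on the kind of calculation behind it, and what do I allow for on a next step of the same class?

Let us start with the drawing and with what sits at the atoms that react: `COC(=O)[C:9](C#N)=[N+:1]=[N-:8].FC(F)(F)[C:5]#[CH:2]>>COC(=O)[C@@:9]1(C#N)[N:1]=[N:8][CH:2]=[C:5]1C(F)(F)F`. The step drawn here, read from left to right, is a 1,3-dipolar cycloaddition of a diazo compound to an alkyne.

Look at the left-hand molecule. Its carbon C9 carries a methyl ester group and a cyano group, and its third neighbour is N1, so C9 bears no hydrogen. N1 is joined to C9 by a double bond and carries the formal positive charge. The end atom of the chain, N8, carries the formal negative charge.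

The other molecule is a small alkyne of three carbons. C5 and C2 are joined by a triple bond, C5 carries the trifluoromethyl group, and C2 carries one hydrogen.

Now pair up the atoms as the labels give them. The carbon end of the diazo chain, C9, meets C5, the alkyne carbon with the trifluoromethyl group. The nitrogen end, N8, meets C2, the alkyne carbon with the hydrogen. So two bonds form, C9-C5 and N8-C2, and each of them joins one molecule to the other. The C9-N1 bond drops to a single bond, and the triple bond C5-C2 becomes a double bond. Between N1 and N8 the drawing has a double bond on both sides of the arrow, and the formal charges on those two atoms are gone.

What is new in the product is a five-membered ring of C9, N1, N8, C2 and C5, in which C9 bears the ester and cyano groups, C5 the trifluoromethyl group and C2 its hydrogen.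

Barriers from the separated molecules, in electronic energy, in the gas phase, on geometries optimised at B3LYP-D3(BJ)/def2-SVP. -2.1 kcal/mol: by so much this step's barrier moves from M06-2X/def2-TZVP, 21.7 kcal/mol, to ωB97M-V/def2-TZVP, 19.6 kcal/mol. For that change the class's median is -1.9 kcal/mol over 226 steps computed alike; eight of ten lie between -2.4 kcal/mol and -1.4 kcal/mol; this step lies inside that span. The barrier at M06-2X/def2-TZVP with the class's median added came within 0.5 kcal/mol of the barrier at ωB97M-V/def2-TZVP in eight of ten or more of these steps: allow for as much on a next step of the class. Tried on this step: 19.8 kcal/mol expected, 19.6 kcal/mol found at ωB97M-V/def2-TZVP: off by 0.2 kcal/mol, inside the allowance.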